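Put yourself in the forecaster's chair and look at this: `c1nc2n(cnc2c(n1)N)[C@@H]1O[C@](F)([C@@H]([C@H]1O)F)[CH2:7]O.O=C1[N:8]([O:1])C(c2ccccc21)=O>>O1[C@]([C@H](F)[C@@H](O)[C@@H]1n1cnc2c1ncnc2N)([CH:7]O)F.c1cccc2c1C(=O)[N:8](C2=O)[OH:1]`. The forecaster was given the structures, the bonds that change, the method and the questions, and no number. What came to mind at once? The forecaster thought of O1 as an oxygen-centred radical and of C7 as the carbinol carbon of the primary alcohol arm on the fluorinated sugar. As drawn, the step is a hydrogen atom transfer to the phthalimide N-oxyl radical.

What would that cost? The forecaster reasoned that the new H7-O1 bond would be relatively weak because the nitrogen would stabilise the oxyl radical. The forecaster argued that the adjacent hydroxyl would weaken the C7-H7 bond, and it reasoned that this bond would remain somewhat stronger than H7-O1. The step should then be uphill.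

Now you add the polar side. The forecaster reasoned that the fluorine and the ring oxygen on the neighbouring carbon would withdraw electron density from C7. The abstracting radical was thought to be electrophilic, with some positive charge building on carbon at the transition state. That polar mismatch should raise the barrier relative to a simple alcohol. The forecaster expected some binding between the partners to be lost at the saddle point, and that loss should add a little more.

Where does that leave the lengths? The forecaster concluded that an uphill step should have a somewhat late transition state. The forecaster pictured H7 past the midpoint between C7 and O1. From all this the forecaster guessed a barrier and a length for each of C7-H7 and H7-O1.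

Now you get the calculation. A word on reading the energies: values are gas-phase electronic energy, counted from the two partners' complex. Energies and structures come from a neural network potential, OrbMol v2. The potential was fitted to ωB97M-V/def2-TZVPD. Every electronic energy holds a correction from a small network trained on like steps at the potential's target DFT level.

What is the barrier, then? The computation yields a 25.3 kcal/mol barrier. The blind forecast of 17.0 kcal/mol for the barrier lies 8.3 kcal/mol under the calculated value. The start is one located arrangement of the partners, in one conformer, which need not be the lowest.

What about the energy of the whole step? Set its two sides next to each other and you have a 13.6 kcal/mol reaction energy from start to end of the path, the products lying together as one complex.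

Now you turn to the geometry. For N8-O1 you read an N8-O1 distance of 1.25 Å at the reactant end of the path, an N8-O1 distance of 1.33 Å in the transition state and an N8-O1 distance of 1.36 Å at the path's product end.

And the bond that breaks? For C7-H7 you have C7-H7 measuring 1.09 Å at the path's reactant end, then a C7-H7 distance of 1.34 Å in the transition structure. The forecast of 1.31 Å for C7-H7 is 0.03 Å shorter than the calculated value.

And the bond that forms? For H7-O1 you have H7-O1 of length 0.98 Å in the path's last minimum, and beside it an H7-O1 distance of 1.21 Å in the transition state. The forecast of 1.21 Å for H7-O1 is exactly the calculated value. Zero-point energy is missing from the electronic energies, while a hydrogen moves in this step. Not drawn is a hydrogen bond at all three points, from a hydroxyl hydrogen that stays on its atom to a carbonyl oxygen (two bonds from N8).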